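Groups first, note to self. In `C[C:8]#[N+:7][N-:2]c1ccccc1` a methyl group sits on C8 and a phenyl group on N2, and N7 stands between them with no group of its own. This chain of three atoms carries formal charges as drawn: plus on N7, minus on N2, with a triple bond joining C8 to N7 and a single bond joining N7 to N2. In `C[C:5]#[C:4]C(F)(F)F` a methyl group sits on C5 and a trifluoromethyl group on C4, and C5 and C4 are joined by a triple bond. Each alkyne carbon bears one group, and the two groups differ.

The right-hand side is `C[c:8]1[n:7][n:2](-c2ccccc2)[c:4](C(F)(F)F)[c:5]1C`, a neutral molecule with no formal charges drawn. Its ring has five members: two nitrogens next to each other and three carbons. Every heavy atom of the two reactants stands in this product, and no hydrogen moves.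

Now what has to happen. C8-C5 forms and N2-C4 forms, two new bonds in the same step, and the two ends of the chain take up the two alkyne carbons. The alkyne has two different ends, and the way drawn here joins the phenyl-bearing nitrogen to the carbon with the trifluoromethyl group, and the methyl-bearing end of the chain to the methyl-bearing alkyne carbon. In the product the phenyl group and the trifluoromethyl group therefore stand on neighbouring ring atoms, and so do two methyl groups. C8-N7 and C5-C4, both triple on the left, are ring bonds on the right.

How high is the saddle point between these two sides?

Energies are electronic, at B3LYP-D3(BJ)/def2-SVP; the barrier is counted from the complex of the two partners; each number in a solvent rests on single points at the gas-phase geometries and is set against the gas phase; 0.5 kcal/mol or less counts as about the same.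

Reaching the saddle point takes a barrier of 8.1 kcal/mol in the gas phase.

C8 keeps its methyl group and C4 keeps its trifluoromethyl group from left to right.

In the conductor-like model acetonitrile raises the barrier by 0.8 kcal/mol and toluene raises it by 0.4 kcal/mol: the second counts as about the same as in the gas phase.

In SMD acetonitrile raises the barrier by 0.9 kcal/mol and toluene raises it by 0.6 kcal/mol.

N2 keeps its phenyl group, and N7 carries no group on either side.

The conductor-like model and SMD lie within 0.5 kcal/mol of each other in the barrier, for each solvent.

Charges are IAO charges.

The labelled atoms are C8, N7 and N2 of the chain and C5 and C4 of the alkyne; at them C8-C5 and N2-C4 are the new bonds, and C8-N7 and C5-C4 are the triple bonds that end as ring bonds.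

Signs aside, the labelled atoms bear 0.13 e less charge at the transition state than at the reactant end of the path.

In every 100 steps computed alike whose labelled atoms bear over 0.10 e less charge, signs aside, at the transition state, acetonitrile in the conductor-like model lowers the barrier in 31, raises it in 33 and leaves it about the same in 36: this step belongs to the 33 with the higher barrier; in SMD acetonitrile raises this step's barrier.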